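Start with the groups you can read off the reaction as drawn, `c1ccc(/[N:6]=[CH:5]/[C:4]2=[C:9]([CH3:1])CCC2)cc1>>c1ccc([NH:6]/[CH:5]=[C:4]2/CCC[C:9]2=[CH2:1])cc1`: a phenyl group on N6, one hydrogen on C5, and a methyl group, C1, on the ring carbon C9.

The step drawn here, read from left to right, is a [1,5] sigmatropic shift of hydrogen from a methyl group, cis to the imine carbon and facing the lone pair of nitrogen, to the nitrogen of a 1-azadiene, giving a dienamine.

What is the molecule on the left? It is a cyclopentene, with five carbons in its ring, and it bears an imine side chain. The ring double bond lies between C4 and C9, and C4 carries the imine carbon C5, whose double bond goes to N6.

And the molecule on the right? It is a secondary amine, with N6 holding the former H1, and its two carbon-carbon double bonds both lie outside the ring, one on C4 and one on C9. One molecule stands on each side, made of the same atoms.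

Which bonds to hydrogen change? N6-H1 forms and C1-H1 breaks. You can follow H1 along the chain C1, C9, C4, C5, N6: it starts on one end and finishes on the other. C1 carries three hydrogens on the left and two on the right.

What happens to the bonds between those five atoms? C1-C9 rises to a double bond and C9-C4 drops to a single bond. C4-C5 rises to a double bond and C5-N6 drops to a single bond.

Energies, geometries and harmonic frequencies alike come from B3LYP-D3(BJ)/def2-SVP, gas phase; both reaction energies are taken between the reactant and the product, each at its lowest located minimum, the reactant side's energy being taken off the product side's; throughout this class one molecule becomes another; each species counts as an ideal gas at 1 atm, 298.15 K.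

In electronic energy the reaction energy is 4.8 kcal/mol, in free energy 5.9 kcal/mol: this step's correction comes to +1.1 kcal/mol.

+0.5 kcal/mol is the entropy term by itself: with the count of molecules unchanged, translation carries over and rotation nearly so; the remaining +0.6 kcal/mol of the correction comes from zero-point energy and thermal enthalpy.

Across all classes, over 14,077 computed steps in which one molecule becomes another (none larger than 26 non-hydrogen atoms), around a median of 0.0 kcal/mol, four in five of the corrections lie from -1.7 kcal/mol to +2.8 kcal/mol; so a step of no known class is estimated by its electronic reaction energy unchanged, with 2.8 kcal/mol as the margin.

Among 71 counted steps of this class the median correction is +1.2 kcal/mol; +0.7 kcal/mol to +2.0 kcal/mol holds four in five; this step lies inside that range.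

The class's rule gives a further step's reaction energy in free energy as its electronic reaction energy plus 1.2 kcal/mol, give or take 0.8 kcal/mol, as far as that range reaches from the median; the two margins come from how far the corrections scatter; the error of the level itself is in neither.

This step by the coarser rule: 4.8 kcal/mol unchanged, against 5.9 kcal/mol from the calculation, a gap of 1.1 kcal/mol, inside that rule's margin of 2.8 kcal/mol.

With the class's median instead, 4.8 kcal/mol plus 1.2 kcal/mol makes 6.0 kcal/mol, 0.1 kcal/mol away from the computed 5.9 kcal/mol, inside the class's margin of 0.8 kcal/mol; here the class's rule comes nearer.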